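Two oxygen-bearing groups sit on neighbouring ring carbons in `N[O:2][C@@H:8]1N[NH:7][C@@H:6]1O>>N[O:2][C@@H:6](O)[CH:8]1N[NH:7]1`: C8 bears an aminooxy group through O2, and C6 bears a hydroxy group. A carbon-nitrogen bond forms, a carbon-oxygen bond forms, a carbon-nitrogen bond breaks and a carbon-oxygen bond breaks: this step and the other members of its class, steps that start from one molecule, taken from two public data sets and computed anew, share this pattern of bonds. The sorting looks at the changing bonds and at which of them share an atom, at nothing beyond in the molecule; the members hold up to 10 non-hydrogen atoms. The reactant, `N[O:2][C@@H:8]1N[NH:7][C@@H:6]1O`, is a saturated four-membered ring of C8, C6, N7 and an unlabelled nitrogen, the two nitrogens being bonded to each other and each bearing one hydrogen. C6 and C8 are directly bonded, and each carries one hydrogen. N7 is the ring nitrogen attached to C6; the unlabelled nitrogen is attached to C8. In the step, C8-O2 breaks and C6-O2 forms, which transfers the aminooxy group from C8 to its neighbour C6. C6-N7 breaks and C8-N7 forms, which transfers N7 between the same two carbons. At the saddle point the reacting atoms C6, N7, C8 and O2 form a ring of four atoms. The product, `N[O:2][C@@H:6](O)[CH:8]1N[NH:7]1`, has a new three-membered ring of C8, N7 and the unlabelled nitrogen, in which C8 bears one hydrogen and C6 as its substituent. C6 now bears O2, the hydroxy group and one hydrogen. The geometries come from B3LYP-D3(BJ)/def2-SVP; the barriers, electronic energies in the gas phase, count from the minimum at the reactant end of the path. +6.9 kcal/mol: by so much this step's barrier moves from B3LYP-D3(BJ)/def2-SVP, 69.5 kcal/mol, to ωB97M-V/def2-TZVP, 76.4 kcal/mol. Eight of ten of the 107 steps of its class computed alike show a move between -1.9 kcal/mol and +6.9 kcal/mol, with a median of +1.4 kcal/mol: this step lies at the upper edge of that span. The class's median move, +1.4 kcal/mol, is smaller than the allowance, so it is the allowance that counts; for a next step of this class computed alike, add the class's median to its barrier at B3LYP-D3(BJ)/def2-SVP and allow 5.5 kcal/mol either way for the barrier at ωB97M-V/def2-TZVP: eight of ten or more of the counted steps lay inside. If nothing is added, this step's barrier at B3LYP-D3(BJ)/def2-SVP is 6.9 kcal/mol off the one at ωB97M-V/def2-TZVP; the sum with the median, 70.9 kcal/mol, is 5.5 kcal/mol off, within the allowance. This step is itself among the 107 steps counted.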